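What can be read off the drawings, with no number yet on hand? The first partner, `O=c1o[cH:2][cH:6][cH:5][c:4]1Cl`, is a six-membered ring lactone. C4 carries the chlorine and sits next to the carbonyl carbon. C2 sits next to the ring oxygen. C5 and C6 lie between them. The second partner, `CC(C)(C)[C:7]#[CH:1]`, is an alkyne. C7 bears the tert-butyl group and C1 bears only a hydrogen. In the product `CC(C)(C)[C:7]1=[CH:1][C@@:4]2(Cl)C(=O)O[C@@H:2]1[CH:6]=[CH:5]2` two new bonds stand: C4-C1 forms and C2-C7 forms. The lactone unit then bridges C4 and C2. As drawn, C5-C6 rises to a double bond, while C4-C5 drops to a single bond, C6-C2 drops to a single bond and C7-C1 drops from a triple to a double bond.

What would one guess from that alone? The forecaster reasoned that both new bonds would close through one transition state, so a path without an intermediate was expected. The forecaster argued that the tert-butyl group on C7 would keep C7 and C2 apart for long. It reasoned that C1 should be the more nucleophilic alkyne end, and it mistook C4 for the electron-poor end of the diene, which in this ring is C2. The forecaster concluded that C4-C1 would change before C2-C7. The forecaster thought that the ring would be reluctant to give up its conjugation and that an alkyne without activating groups would be a poor partner, so it expected a barrier set by these costs. The forecaster judged that the heat released would not be enormous, so the transition state should lie in the middle of the path.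

A sceptic needs conventions to begin with. For the energies, the level is B3LYP-D3(BJ)/def2-SVP in the gas phase and the energies are given in electronic energy, unless something else is named; a barrier is counted from the complex of the two partners. For the bonds, bond orders are Wiberg bond orders in the IAO basis.

Where do the two carbon pairs stand on the reactant side of the path? In the calculation, 26% into the stretch of the path in which the bonds change, the electronic energy at B3LYP-D3(BJ)/def2-SVP in the gas phase stands at 22.0 kcal/mol above the complex of the two partners; C4-C1 is 2.40 Å long (bond order 0.15), C2-C7 is 2.38 Å long (0.17).

Where does the top lie? The transition state comes at 41% of the stretch of the path in which the bonds change. On its position, the blind forecast that the transition state would be central does not hold: judged by how far the bond changes have come, the transition state is early.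

How high is that top? The path's own summit is a barrier in electronic energy above the complex of the two partners at B3LYP-D3(BJ)/def2-SVP in the gas phase that comes to 24.8 kcal/mol. A second functional on the same geometry yields a barrier in electronic energy above the complex of the two partners at ωB97M-V/def2-TZVP//B3LYP-D3(BJ)/def2-SVP in the gas phase that comes to 26.9 kcal/mol. The blind forecast of 26.0 kcal/mol for the barrier in electronic energy above the complex of the two partners at B3LYP-D3(BJ)/def2-SVP in the gas phase was 1.2 kcal/mol too high, which counts as a hit.

Which of the two new bonds is further on at the top? Here at the transition state, C2-C7 and C4-C1 are about equally far along. The midpoints of change can be asked for as well: C4-C1 is half changed at 54% of the stretch of the path in which the bonds change, and C2-C7 is half changed at 51% of that stretch. Now the sequence: the blind forecast that C4-C1 would change before C2-C7 along the path stays open: the calculation does not settle it.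

What remains to be seen at the product end, in the two new bonds and in the energy? There, 97% into the stretch of the path in which the bonds change, the electronic energy at B3LYP-D3(BJ)/def2-SVP in the gas phase stands at 15.5 kcal/mol below the complex of the two partners; C4-C1 is 1.70 Å long (bond order 0.89), C2-C7 is 1.60 Å long (0.93).

Is there any stop between the two ends? The blind forecast that the path would run in one stage holds: the path has a single stage.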